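Let us start with what is drawn on the board. The diene `[CH2:2]=[CH:8][C:1](=[CH2:3])Br` carries a bromine on C1, an inner carbon, with methylene ends at C2 and C3. The alkene partner `[CH2:4]=[CH:6]C(=O)NC` has its amide group on C6, and C4 is a bare methylene end. Two bonds form, C2-C4 and C3-C6. C2-C8, C1-C3 and C4-C6 each drop to a single bond, while C8-C1 rises to a double bond. In the product `CNC(=O)[C@H:6]1[CH2:4][CH2:2][CH:8]=[C:1](Br)[CH2:3]1` the bromine stays on C1 and the amide on C6, with C3 between them. At the saddle point the reacting atoms form a ring of six, with the approach endo and the amide carbonyl group s-cis to the C4-C6 double bond.

How high would one put the climb from the drawings alone? The forecaster reasoned that the amide pulls density out of the alkene and should ease the approach. It thought that this help would be of a middling kind. The bromine was thought to perturb the diene only weakly. The forecaster judged that this pairing of ends should raise the climb somewhat. For the reaction energy, the forecaster argued that trading two pi bonds for two sigma bonds should release much energy, and that the conjugation given up at the amide would cost next to nothing.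

Now we need a convention: what follows is electronic energy at ωB97M-V/def2-TZVP on geometries from B3LYP-D3(BJ)/def2-SVP in the gas phase wherever nothing else is named, with each barrier counted from the separated molecules. With that fixed, we write down a barrier of 17.6 kcal/mol in electronic energy above the separated molecules at ωB97M-V/def2-TZVP//B3LYP-D3(BJ)/def2-SVP in the gas phase. The blind forecast of 18.5 kcal/mol for the barrier in electronic energy above the separated molecules at ωB97M-V/def2-TZVP//B3LYP-D3(BJ)/def2-SVP in the gas phase was 0.9 kcal/mol too high, which counts as a hit. On the energy of the whole step, the blind forecast of -39.0 kcal/mol for the reaction energy in electronic energy between the separate, relaxed molecules of the two sides at ωB97M-V/def2-TZVP//B3LYP-D3(BJ)/def2-SVP in the gas phase was 9.5 kcal/mol too high.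

The same saddle point can be quoted in other kinds of energy. Zero-point energy is the vibrational energy that a molecule keeps even in its ground vibrational state. Adding it, going from electronic energy to electronic energy with zero-point energy at B3LYP-D3(BJ)/def2-SVP in the gas phase raises the barrier, counted from the separated molecules, by 1.8 kcal/mol. Next, going from electronic energy to enthalpy at B3LYP-D3(BJ)/def2-SVP in the gas phase moves the barrier, counted from the separated molecules, by 1.0 kcal/mol, which counts as about the same. For the free energy, going from electronic energy to free energy (harmonic, 1 atm) at B3LYP-D3(BJ)/def2-SVP in the gas phase raises the barrier, counted from the separated molecules, by 15.2 kcal/mol. With the low modes treated differently we get a barrier of 33.5 kcal/mol in free energy (low modes after Grimme, 1 atm) above the separated molecules at ωB97M-V/def2-TZVP//B3LYP-D3(BJ)/def2-SVP in the gas phase. Changing the standard state leaves us with a barrier of 30.9 kcal/mol in free energy (harmonic, 1 M) above the separated molecules at ωB97M-V/def2-TZVP//B3LYP-D3(BJ)/def2-SVP in the gas phase.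

Then we keep the geometries and change the level: the barrier in electronic energy above the separated molecules in the gas phase, always with the saddle point and the minima on both sides as optimised at B3LYP-D3(BJ)/def2-SVP, comes to 10.7 kcal/mol at B3LYP-D3(BJ)/def2-SVP, 13.2 kcal/mol at M06-2X/6-31G(d), 12.4 kcal/mol at PBE0-D3(BJ)/def2-TZVP and 17.6 kcal/mol at ωB97M-V/def2-TZVP. Against the geometry's own level, set against B3LYP-D3(BJ)/def2-SVP, M06-2X/6-31G(d)//B3LYP-D3(BJ)/def2-SVP raises the barrier, counted from the separated molecules, by 2.5 kcal/mol, both in electronic energy in the gas phase. Likewise, set against B3LYP-D3(BJ)/def2-SVP, PBE0-D3(BJ)/def2-TZVP//B3LYP-D3(BJ)/def2-SVP raises the barrier, counted from the separated molecules, by 1.7 kcal/mol, both in electronic energy in the gas phase.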